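The first thought on seeing `[Cl-:5].C[N+:4](C)(C)[CH2:1]c1ccc(F)cc1>>Fc1ccc([CH2:1][Cl:5])cc1.C[N:4](C)C` would be of chloride reaching the benzylic carbon C1 and of trimethylamine leaving as a neutral molecule. As drawn, from left to right, this step is a bimolecular nucleophilic substitution at an onium salt by an anion. Partner A is `[Cl-:5]`, which bears Cl5, and partner B is `C[N+:4](C)(C)[CH2:1]c1ccc(F)cc1`, which bears C1 and N4. Two bonds are at stake: Cl5-C1 forms and C1-N4 breaks. As drawn, C1 is a methylene carbon on a ring bearing a fluorine, and N4 carries three methyl groups. The formal charges stand on chloride and on N4, and both products are drawn neutral.

The forecaster reasoned that the surrounding medium should stabilise the separated ions and thereby raise the barrier. The forecaster expected the two neutral products to lose that stabilisation. The aryl ring was expected to help by conjugating with C1 at the transition state. The forecaster judged that departure as a neutral amine would make the trimethylammonium group a decent leaving group. The forecaster thought the carbon-nitrogen bond strong, and it thought chloride only a moderate nucleophile. From this balance the forecaster inferred one figure for the barrier. The forecaster pictured both changing bonds stretched at the transition state and gave each a length of its own. The forecaster concluded that near-symmetric stretching would make the transition state central.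

One convention governs every energy from here on: unless something else is named, an energy here is an electronic energy at ωB97M-V/def2-TZVP on geometries from B3LYP-D3(BJ)/ma-def2-SVP (with p functions on hydrogen) in a conductor-like polarizable continuum model of acetonitrile and a barrier is counted from the separated molecules; the geometries were optimised in that medium too. How high is the climb from the separated molecules? The level of the geometries supplies a barrier of 28.1 kcal/mol at B3LYP-D3(BJ)/ma-def2-SVP (with p functions on hydrogen) in a conductor-like polarizable continuum model of acetonitrile, in electronic energy, above the separated molecules. Next comes a barrier of 29.1 kcal/mol at ωB97M-V/def2-TZVP//B3LYP-D3(BJ)/ma-def2-SVP (with p functions on hydrogen) in a conductor-like polarizable continuum model of acetonitrile, in electronic energy, above the separated molecules. The blind forecast of 27.0 kcal/mol for the barrier in electronic energy above the separated molecules at ωB97M-V/def2-TZVP//B3LYP-D3(BJ)/ma-def2-SVP (with p functions on hydrogen) in a conductor-like polarizable continuum model of acetonitrile turned out 2.1 kcal/mol too low. The balance of the whole step is a 19.8 kcal/mol reaction energy at ωB97M-V/def2-TZVP//B3LYP-D3(BJ)/ma-def2-SVP (with p functions on hydrogen) in a conductor-like polarizable continuum model of acetonitrile, in electronic energy, between the separate, relaxed molecules of the two sides.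

What does it cost to bring the two partners into the shape of the transition state? The electronic distortion energy of partner B at B3LYP-D3(BJ)/ma-def2-SVP (with p functions on hydrogen) in a conductor-like polarizable continuum model of acetonitrile, 41.2 kcal/mol, is larger than that of partner A, 0.0 kcal/mol. Set against that distortion stands an electronic interaction energy of -13.0 kcal/mol between the two distorted partners at the transition state at B3LYP-D3(BJ)/ma-def2-SVP (with p functions on hydrogen) in a conductor-like polarizable continuum model of acetonitrile.

Now the structure at the top of the climb. The optimised geometry has a single imaginary frequency of 350i cm-1, and the path has a single stage. How long are the two changing bonds there? The breaking bond opens with a C1-N4 distance of 1.53 Å at the reactant end of the path and arrives at a C1-N4 distance of 2.43 Å at the transition state. The forecast of 2.10 Å for C1-N4 turned out 0.33 Å too short. On the forming side, the yardstick is a Cl5-C1 distance of 1.87 Å at the product end of the path, and the optimised structure has a Cl5-C1 distance of 2.28 Å at the transition state. The forecast of 2.40 Å for Cl5-C1 turned out 0.12 Å too long, which counts as a hit.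

Lengths are one measure of the change, and electrons offer another. For what follows, bond orders are Wiberg bond orders in the IAO basis and charges are IAO charges, at B3LYP-D3(BJ)/ma-def2-SVP (with p functions on hydrogen). How much charge has moved across? The chlorine atom goes from a charge of -0.94 e on Cl5 at the reactant end of the path to a charge of -0.58 e on Cl5 at the transition state. The nitrogen atom goes from a charge of 0.08 e on N4 at the reactant end of the path to a charge of -0.16 e on N4 at the transition state. Counted over whole molecules, partner A has given up 0.42 e of charge at the transition state.

The last question concerns the bonds themselves, and how far each has come. The optimised structure carries a Cl5-C1 bond order of 0.50 at the transition state and a C1-N4 bond order of 0.20. In terms of the path, Cl5-C1 has covered 55% of the way to its product bond order, and C1-N4 has covered 79% of the way to its product bond order. The two forming and breaking bonds have made 67% of their change in bond order on average, with a synchronicity of 0.82 at the transition state. The blind forecast that the transition state would be central does not hold: the transition state is late.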